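Which bonds have to be made and broken among the named atoms of `COC(=O)[C:5](C(=O)OC)([CH3:6])[O:1][C:2](SC)=[S:4]>>COC(=O)[C:5](C(=O)OC)=[CH2:6].CS[C:2](=[O:1])[SH:4]`?

The step drawn here, read from left to right, is a Chugaev elimination.

One bond has to be made, H6-S4. Two have to be broken, H6-C6 and C5-O1. Three further bonds change their order as drawn: C6-C5 rises to a double bond, O1-C2 rises to a double bond, and C2-S4 drops to a single bond.

What does the reactant bring to these changes? The molecule `COC(=O)[C:5]([CH3:6])([O:1][C:2](=[S:4])SC)C(=O)OC` is a xanthate. C5 carries four groups and no hydrogen: two methyl ester groups, the methyl carbon C6, and O1. O1 links C5 to C2. C2 is a thiocarbonyl carbon, joined to O1, to S4 by a double bond, and to a methylthio group.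

Where do the atoms that exchange the hydrogen stand? H6 is one of the three hydrogens on C6. S4 is a terminal atom, joined to C2 alone. At the saddle point the reacting atoms form a ring of six atoms: H6, S4, C2, O1, C5 and C6.

Which groups stay out of the bond changes? The two methyl ester groups remain on C5, and the methylthio group remains on C2.

What is new in the products? The step gives two molecules: the alkene `[CH2:6]=[C:5](C(=O)OC)C(=O)OC`, with C5 still bearing both ester groups and C6 now a methylene end, and `CS[C:2](=[O:1])[SH:4]`, in which C2 bears O1 as a carbonyl oxygen and S4 carries the former H6 as a thiol hydrogen.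

Gas phase, electronic energies, barriers from the reactant at its lowest located minimum; the geometries come from B3LYP-D3(BJ)/def2-SVP.

From B3LYP/def2-SVP to B3LYP-D3(BJ)/def2-SVP this step's barrier goes from 35.4 kcal/mol to 35.6 kcal/mol: by +0.2 kcal/mol.

Among the 94 steps of its class computed alike the median move is -0.5 kcal/mol; between -1.6 kcal/mol and +0.8 kcal/mol lie eight of ten: this step lies inside that span.

The class's median move, -0.5 kcal/mol, is small: what counts on a next step of this class computed alike is the allowance: the barrier at B3LYP/def2-SVP with the median added came within 1.3 kcal/mol of the barrier at B3LYP-D3(BJ)/def2-SVP in eight of ten or more of these steps.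

On this step itself 35.4 kcal/mol with the median added gives 34.9 kcal/mol, 0.7 kcal/mol from the 35.6 kcal/mol at B3LYP-D3(BJ)/def2-SVP: within that allowance; without the median added the miss is 0.2 kcal/mol; this step is one of the 94 steps counted. This step's barrier is better taken from ωB97M-V/def2-TZVP, which on the same geometries gives 43.9 kcal/mol.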